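Start from the reacting atoms in the drawing: `N#Cc1cccc([N:4]=[N+:6]=[N-:8])c1.O=[N+]([O-])[C:2]1=[CH:3]CCC1>>N#Cc1cccc([N:4]2[N:6]=[N:8][C@@:2]3([N+](=O)[O-])CCC[C@@H:3]23)c1`. N4 carries the benzene ring, and a cyano group stands meta to it on that ring. N4 is one end of the nitrogen chain N4, N6, N8. In the other molecule, the nitro group sits directly on C2, a carbon of the five-membered carbon ring. C3, its neighbour across the double bond, bears one hydrogen and is joined to a methylene group of the ring.

Which bonds must change? N4-C3 and N8-C2 are the two new bonds, and C3-C2 and N4-N6 each drop to a single bond. The product holds a new five-membered ring of three nitrogens and two carbons, fused to the carbon ring.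

The step drawn here, read from left to right, is a 1,3-dipolar cycloaddition of an azide to an alkene.

How high is the barrier on the way there? And is that height one number, or several? Here the level is ωB97M-V/def2-TZVP//B3LYP-D3(BJ)/def2-SVP in the gas phase, energies are told in electronic energy and a barrier is measured from the separated molecules, save where something else is named. The calculation finds a barrier that comes to 15.7 kcal/mol in electronic energy above the separated molecules at ωB97M-V/def2-TZVP//B3LYP-D3(BJ)/def2-SVP in the gas phase.

What happens when the bare electronic energy gives way to other kinds of energy? Zero-point energy is the vibrational energy that a molecule keeps even in its lowest quantum state. With that term in place, the step shows a barrier that comes to 16.6 kcal/mol in electronic energy with zero-point energy above the separated molecules at ωB97M-V/def2-TZVP//B3LYP-D3(BJ)/def2-SVP in the gas phase. Enthalpy comes next, with a barrier that comes to 16.2 kcal/mol in enthalpy above the separated molecules at ωB97M-V/def2-TZVP//B3LYP-D3(BJ)/def2-SVP in the gas phase. Free energy brings a barrier that comes to 29.5 kcal/mol in free energy (harmonic, 1 atm) above the separated molecules at ωB97M-V/def2-TZVP//B3LYP-D3(BJ)/def2-SVP in the gas phase.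

Does the treatment of the low modes matter? The same saddle point then has a barrier that comes to 30.8 kcal/mol in free energy (low modes after Grimme, 1 atm) above the separated molecules at ωB97M-V/def2-TZVP//B3LYP-D3(BJ)/def2-SVP in the gas phase.

And the standard state? The harmonic treatment gives a barrier that comes to 27.6 kcal/mol in free energy (harmonic, 1 M) above the separated molecules at ωB97M-V/def2-TZVP//B3LYP-D3(BJ)/def2-SVP in the gas phase. The treatment of the low modes gives a barrier that comes to 28.9 kcal/mol in free energy (low modes after Grimme, 1 M) above the separated molecules at ωB97M-V/def2-TZVP//B3LYP-D3(BJ)/def2-SVP in the gas phase.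

What do other levels make of the same geometries? The barrier in electronic energy above the separated molecules in the gas phase, always with the saddle point and the minima on both sides as optimised at B3LYP-D3(BJ)/def2-SVP, comes to 10.4 kcal/mol at B3LYP-D3(BJ)/def2-SVP, 14.6 kcal/mol at M06-2X/6-311+G(d,p), 13.9 kcal/mol at PBE0-D3(BJ)/def2-TZVP, 18.6 kcal/mol at ωB97X-D/def2-TZVP and 15.7 kcal/mol at ωB97M-V/def2-TZVP. Set against the geometry's own level, in electronic energy in the gas phase, the change from B3LYP-D3(BJ)/def2-SVP to M06-2X/6-311+G(d,p)//B3LYP-D3(BJ)/def2-SVP raises the barrier, counted from the separated molecules, by 4.2 kcal/mol. In the next comparison, in electronic energy in the gas phase, the change from B3LYP-D3(BJ)/def2-SVP to PBE0-D3(BJ)/def2-TZVP//B3LYP-D3(BJ)/def2-SVP raises the barrier, counted from the separated molecules, by 3.5 kcal/mol. In the third, in electronic energy in the gas phase, the change from B3LYP-D3(BJ)/def2-SVP to ωB97X-D/def2-TZVP//B3LYP-D3(BJ)/def2-SVP raises the barrier, counted from the separated molecules, by 8.2 kcal/mol.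

How far does a continuum around the molecules move the barrier? At B3LYP-D3(BJ)/def2-SVP, in electronic energy, a conductor-like polarizable continuum model of acetonitrile in place of the gas phase moves the barrier, counted from the separated molecules, by 0.2 kcal/mol: the two values count as about the same. Beside it, at B3LYP-D3(BJ)/def2-SVP, in electronic energy, the SMD (solvation model based on density) continuum model of acetonitrile in place of the gas phase moves the barrier, counted from the separated molecules, by 0.8 kcal/mol: the two values count as about the same. For the other solvent, at B3LYP-D3(BJ)/def2-SVP, in electronic energy, a conductor-like polarizable continuum model of toluene in place of the gas phase moves the barrier, counted from the separated molecules, by 0.3 kcal/mol: the two values count as about the same. Beside that, at B3LYP-D3(BJ)/def2-SVP, in electronic energy, the SMD (solvation model based on density) continuum model of toluene in place of the gas phase moves the barrier, counted from the separated molecules, by 0.3 kcal/mol: the two values count as about the same.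

Where does the step lead once both new bonds stand?

The path has a -18.0 kcal/mol reaction energy in electronic energy between the minima at the two ends of the path at B3LYP-D3(BJ)/def2-SVP in the gas phase.

The step shows a -23.6 kcal/mol reaction energy in electronic energy between the minima at the two ends of the path at ωB97M-V/def2-TZVP//B3LYP-D3(BJ)/def2-SVP in the gas phase.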